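The bonds to be made and broken stand in the labelled reaction `CCS[B:5](SCC)[CH2:9][C:7](C)=[O:3]>>CCS[B:5](SCC)[O:3][C:7](C)=[CH2:9]`: B5-O3 is made and B5-C9 is broken. As drawn, from left to right, this step is a 1,3-shift of boron from carbon to oxygen in an alpha-boryl ketone.

The reactant is a ketone with boron on one of its alpha carbons. The boron atom B5 carries three groups: two ethylthio groups, each joined through its sulfur, and the methylene carbon C9. It has no bond to oxygen. C9 bears two hydrogens and links B5 to the carbonyl carbon C7. Besides C9, C7 carries a methyl group and the carbonyl oxygen O3, which is doubly bonded to C7 and has no other partner. Read along the chain, the four reacting atoms run B5, C9, C7, O3, with B5 and O3 at its two ends. No atom in either drawn structure has a formal charge, and both molecules are open-chain.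

The step takes one molecule to one molecule, and the two are isomers: every atom drawn on the left stands on the right. The two ethylthio groups, with their boron-sulfur bonds, and the methyl group on C7 are drawn unchanged on both sides, and each hydrogen stays on its carbon. The product is a boron enolate. B5-O3 is its new bond, C9-C7 rises to a double bond, and C7-O3 drops to a single bond. B5 now bears O3 and the two sulfur atoms, C9 is a methylene end bonded to C7 alone, and O3 links B5 and C7.

Geometries from B3LYP-D3(BJ)/def2-SVP; on them electronic energies in the gas phase, barriers from the reactant at its lowest located minimum. This step's barrier is 26.3 kcal/mol at B3LYP/def2-SVP and 25.9 kcal/mol at B3LYP-D3(BJ)/def2-SVP: it moves by -0.4 kcal/mol. In its class, 50 steps computed alike, the same change comes to +0.7 kcal/mol in the median and to between 0.0 kcal/mol and +1.4 kcal/mol in eight of ten: this step lies under the lower end of that span. What to allow for on a next step of this class computed alike: 0.7 kcal/mol around the barrier at B3LYP/def2-SVP with the class's median added, as in eight of ten or more of these steps. For this step the sum did not come within the allowance: 27.0 kcal/mol, 1.1 kcal/mol from its barrier at B3LYP-D3(BJ)/def2-SVP; taken as it is, the barrier at B3LYP/def2-SVP misses that at B3LYP-D3(BJ)/def2-SVP by 0.4 kcal/mol; this step is one of the 50 steps counted.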